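Let us put the step on the board: `COC(=O)c1ccc(NC(=O)c2ccc(-c3ccc(C(=O)Nc4ccc(C(=O)OC)[c:7]c4OC[CH:6]=[CH2:4])cc3)cc2)c(O)c1>>COC(=O)c1ccc(NC(=O)c2ccc(-c3ccc(C(=O)Nc4ccc(C(=O)OC)[c:7]5c4OC[CH:6][CH2:4]5)cc3)cc2)c(O)c1`. On the left, C7 is a ring carbon that carries the radical, and its two ring neighbours bear the ester group and the allyloxy oxygen. From that oxygen a methylene group runs to C6, and C6 is double-bonded to the terminal carbon C4. On the right, C4 and C7 are bonded, the radical sits on C6, and a new ring is fused to the benzene ring. So C4-C7 forms, and C4-C6 turns into a single bond.

Read left to right, the step is a six-membered ring closure by an aryl radical on an allyl group.

What should we look for from the structures alone? The forecaster reasoned that an aryl radical is very reactive. It reasoned that the step would trade a carbon-carbon pi bond for a strong bond to a ring carbon and would be strongly exothermic. The forecaster expected an early transition state, so the forming C4-C7 bond should be long there. The short tether should make a good approach to C4 hard and should cost something. The forecaster thought that freezing the rotations of the allyl tether would add to the free-energy barrier.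

Now we measure the two bonds in the saddle-point picture. We write C4-C7 measuring 2.34 Å in the transition structure, with a C4-C6 separation of 1.34 Å in the transition structure beside it. The guess of 2.30 Å for C4-C7 lay 0.04 Å too short. Next to these we put the alkene bond of the left-hand structure, C4-C6 measuring 1.32 Å at the start of the path.

How high is the climb? For that question, barriers count from the minimum on the reactant side, as gas-phase free energy (298 K and 1 atm, low modes after Grimme). Both geometries and energies were taken from OrbMol v2, a neural network potential. The calculation shows a barrier of 6.8 kcal/mol. The blind forecast of 8.0 kcal/mol for the barrier lay 1.2 kcal/mol too high. The path was traced from one starting conformer.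

Where does the step land? We find a reaction energy of -35.2 kcal/mol, from the first minimum to the last. The new ring in the product has C4-C7 measuring 1.52 Å at the end of the path, and we write C4-C6 measuring 1.48 Å in the path's last minimum next to it. The potential imitates ωB97M-V with def2-TZVPD.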